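Notes to self on the cycloaddition of `Cl[c:4]1[cH:6][cH:7][cH:1]o1` and `O=C/[CH:9]=[CH:5]/C(F)(F)F`. Bonds as drawn: C4-C5 forms and C1-C9 forms. Inside the furan, C4-C6 drops to a single bond and C7-C1 drops to a single bond, while C6-C7 rises to a double bond. In the enal, C5-C9 drops to a single bond. The labelled equation, to keep the atoms straight, is `Cl[c:4]1o[cH:1][cH:7][cH:6]1.O=C/[CH:9]=[CH:5]/C(F)(F)F>>O=C[C@@H:9]1[C@@H:1]2O[C@@:4](Cl)([CH:6]=[CH:7]2)[C@H:5]1C(F)(F)F`.

Who carries what: C4 bears the chlorine and is joined to the ring oxygen, C1 is the other carbon next to that oxygen. C5 bears the trifluoromethyl group, C9 the aldehyde group. The product `O=C[C@H:9]1[C@H:5](C(F)(F)F)[C@:4]2(Cl)[CH:6]=[CH:7][C@H:1]1O2` is an oxygen-bridged bicycle, with chlorine on the bridgehead C4 next to the carbon that holds the trifluoromethyl group. At the transition state the reacting atoms make a ring of six atoms, and the approach treated here is the exo one.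

Questions to keep open. How high is the barrier for this one saddle point? What number comes out when the same geometries are re-evaluated at another level? Does a continuum solvent move it?

Convention before any number: unless something else is named, an energy here is an electronic energy at ωB97M-V/def2-TZVP on geometries from B3LYP-D3(BJ)/def2-SVP in the gas phase, and a barrier is counted from the separated molecules. In that convention the saddle point has a barrier of 15.8 kcal/mol in electronic energy above the separated molecules at ωB97M-V/def2-TZVP//B3LYP-D3(BJ)/def2-SVP in the gas phase.

Now the levels side by side: with the saddle point and the minima on both sides kept as optimised at B3LYP-D3(BJ)/def2-SVP, the barrier in electronic energy above the separated molecules in the gas phase comes to 11.5 kcal/mol at B3LYP-D3(BJ)/def2-SVP, 8.0 kcal/mol at PBE0-D3(BJ)/def2-SVP, 13.0 kcal/mol at PBE0-D3(BJ)/def2-TZVP and 15.8 kcal/mol at ωB97M-V/def2-TZVP. Against the level of the geometry itself, going from B3LYP-D3(BJ)/def2-SVP to PBE0-D3(BJ)/def2-SVP//B3LYP-D3(BJ)/def2-SVP, in electronic energy in the gas phase, lowers the barrier, counted from the separated molecules, by 3.5 kcal/mol. With the triple-zeta basis, going from B3LYP-D3(BJ)/def2-SVP to PBE0-D3(BJ)/def2-TZVP//B3LYP-D3(BJ)/def2-SVP, in electronic energy in the gas phase, raises the barrier, counted from the separated molecules, by 1.5 kcal/mol.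

Solvent comes at the end of these notes. For acetonitrile, going from the gas phase to a conductor-like polarizable continuum model of acetonitrile at B3LYP-D3(BJ)/def2-SVP, in electronic energy, moves the barrier, counted from the separated molecules, by 0.7 kcal/mol, which counts as about the same. With the other model of the same solvent, going from the gas phase to the SMD (solvation model based on density) continuum model of acetonitrile at B3LYP-D3(BJ)/def2-SVP, in electronic energy, moves the barrier, counted from the separated molecules, by 0.7 kcal/mol, which counts as about the same. For toluene, going from the gas phase to a conductor-like polarizable continuum model of toluene at B3LYP-D3(BJ)/def2-SVP, in electronic energy, moves the barrier, counted from the separated molecules, by 0.3 kcal/mol, which counts as about the same. And finally, going from the gas phase to the SMD (solvation model based on density) continuum model of toluene at B3LYP-D3(BJ)/def2-SVP, in electronic energy, moves the barrier, counted from the separated molecules, by 0.2 kcal/mol, which counts as about the same.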